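`C/[C:8](O)=[C:7](C)\[CH:6]=[CH:4]/N`

Start with the ring of four reacting atoms that you meet at the saddle point: C8, C7, C6 and C4. Here they are in the reaction as drawn: `C/[C:8](O)=[C:7](C)\[CH:6]=[CH:4]/N>>C[C@@:8]1(O)[C@H:4](N)[CH:6]=[C:7]1C`. What changes in this step is this: a carbon-carbon bond forms, a carbon-carbon single bond becomes a double bond and two carbon-carbon double bonds become single bonds; the class of this step holds steps that start from one molecule, taken from a public data set and computed anew, that share one pattern of such changes with it. Membership goes by the changing bonds and by which of them share an atom, not by what else the molecule bears; the largest member has 10 non-hydrogen atoms.

What do you have at the start? One open-chain molecule, a diene, with the four reacting carbons in a row. C8 carries a hydroxyl group and a methyl group and is double-bonded to C7. C7 carries a methyl group and is joined by a single bond to C6, which carries one hydrogen. C6 is double-bonded to C4, the other end of the diene, and C4 carries an amino group and one hydrogen. Which atoms bond? The two ends: C8-C4 forms. And the three bonds between those ends? C8-C7 drops to a single bond, C7-C6 rises to a double bond, and C6-C4 drops to a single bond. What is new in the product? A ring of four carbons, a cyclobutene, with two stereocentres. C8 now bears its hydroxyl and methyl groups beside C7 and C4; C4 bears its amino group and hydrogen beside C6 and C8.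

B3LYP-D3(BJ)/def2-SVP, gas phase, for energies, geometries and harmonic frequencies alike; in this class one molecule passes through the saddle point, and both barriers count from the minimum at the reactant end of the path. Zero-point energy is what a molecule's vibrations keep at absolute zero; a barrier takes in its change from starting point to saddle point. With zero-point energy the barrier of this step reads 46.7 kcal/mol, in electronic energy 47.9 kcal/mol: they differ by the correction, -1.2 kcal/mol. Four in five of 344 counted steps of the class show a correction from -1.8 kcal/mol to -0.8 kcal/mol, median -1.3 kcal/mol; this step's correction lies inside that range. For a further step of the class: its electronic barrier less 1.3 kcal/mol, margin 0.5 kcal/mol: enough in at least four of five counted steps. Here: 46.6 kcal/mol with the median correction, 46.7 kcal/mol by the calculation: 0.1 kcal/mol apart, inside the margin.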